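A: Start from the reactant, `N[NH:2][C:8](=O)[N:7]=[CH2:6]`. N2 carries a terminal amino group and stands on the carbonyl carbon C8. C8 also bears N7, and N7 is double-bonded to the methylene end C6. The whole step is drawn as `N[NH:2][C:8](=O)[N:7]=[CH2:6]>>N[NH:2][CH2:6][N:7]=[C:8]=O`.

B: Which bonds change?

A: N2-C6 forms and N2-C8 breaks. C6-N7 drops to a single bond, and C8-N7 rises to a double bond.

B: What becomes of the two carbons?

A: C8 keeps its oxygen and ends with double bonds to that oxygen and to N7. C6 ends as a methylene group between N2 and N7. N2 keeps its amino group throughout.

B: And the shape of the reacting atoms on the way?

A: At the saddle point, N2, C6, N7 and C8 form a ring of four atoms.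

B: Two questions stay open, then. How high does this saddle point stand, and how far does that number differ from level to level?

A: The saddle point and the minima on both sides were optimised at B3LYP-D3(BJ)/def2-SVP. Every other level here is a single point on those geometries. What follows is electronic energy at B3LYP-D3(BJ)/def2-SVP in the gas phase wherever nothing else is named, with each barrier counted from the minimum at the reactant end of the path. The step has a barrier in electronic energy above the minimum at the reactant end of the path at B3LYP-D3(BJ)/def2-SVP in the gas phase that comes to 47.8 kcal/mol. Beside it stands a reaction energy in electronic energy between the minima at the two ends of the path at B3LYP-D3(BJ)/def2-SVP in the gas phase that comes to 3.2 kcal/mol.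

B: What do the single points give, beginning with B3LYP/def2-SVP?

A: That calculation gives a barrier in electronic energy above the minimum at the reactant end of the path at B3LYP/def2-SVP//B3LYP-D3(BJ)/def2-SVP in the gas phase that comes to 48.3 kcal/mol. With it comes a reaction energy in electronic energy between the minima at the two ends of the path at B3LYP/def2-SVP//B3LYP-D3(BJ)/def2-SVP in the gas phase that comes to 3.4 kcal/mol. Going from B3LYP-D3(BJ)/def2-SVP to B3LYP/def2-SVP//B3LYP-D3(BJ)/def2-SVP, in electronic energy in the gas phase, moves the barrier, counted from the minimum at the reactant end of the path, by 0.5 kcal/mol, which counts as about the same.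

B: And M06-2X/def2-TZVP?

A: Here the step shows a barrier in electronic energy above the minimum at the reactant end of the path at M06-2X/def2-TZVP//B3LYP-D3(BJ)/def2-SVP in the gas phase that comes to 49.6 kcal/mol. Its two ends are separated by a reaction energy in electronic energy between the minima at the two ends of the path at M06-2X/def2-TZVP//B3LYP-D3(BJ)/def2-SVP in the gas phase that comes to 2.3 kcal/mol. Going from B3LYP-D3(BJ)/def2-SVP to M06-2X/def2-TZVP//B3LYP-D3(BJ)/def2-SVP, in electronic energy in the gas phase, raises the barrier, counted from the minimum at the reactant end of the path, by 1.8 kcal/mol.

B: What does ωB97M-V/def2-TZVP give for the same saddle point?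

A: The answer is a barrier in electronic energy above the minimum at the reactant end of the path at ωB97M-V/def2-TZVP//B3LYP-D3(BJ)/def2-SVP in the gas phase that comes to 48.4 kcal/mol, and beside it stands a reaction energy in electronic energy between the minima at the two ends of the path at ωB97M-V/def2-TZVP//B3LYP-D3(BJ)/def2-SVP in the gas phase that comes to 3.6 kcal/mol. Going from B3LYP-D3(BJ)/def2-SVP to ωB97M-V/def2-TZVP//B3LYP-D3(BJ)/def2-SVP, in electronic energy in the gas phase, moves the barrier, counted from the minimum at the reactant end of the path, by 0.6 kcal/mol, which counts as about the same.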